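`[N-:6]=[N+:5]=[O:3].C=CC[CH:4]=[CH2:9]`

How do I read this step, from its atoms to its reaction energy?

Start with the ring in which the bonds change: it has five atoms, O3, N5, N6, C4 and C9, and the step is drawn as `[N-:6]=[N+:5]=[O:3].C=CC[CH:4]=[CH2:9]>>C=CC[C@@H:4]1[N:6]=[N:5][O:3][CH2:9]1`. The step drawn here, read from left to right, is a 1,3-dipolar cycloaddition of nitrous oxide to an alkene. On the left stand two molecules. One is nitrous oxide, `[N-:6]=[N+:5]=[O:3]`, a chain with N5 between N6 and O3, a formal negative charge on N6 and a formal positive charge on N5. The other is a diene, `C=CC[CH:4]=[CH2:9]`, and its double bond C4-C9 is the one that reacts. C4 carries an allyl group, and C9 is a methylene end. On the right stands one molecule, `C=CC[C@@H:4]1[N:6]=[N:5][O:3][CH2:9]1`, a five-membered ring. Two bonds are new there: O3-C9 forms at the methylene end, and N6-C4 forms at the carbon with the allyl group. C4-C9 drops to a single bond, and O3-N5 drops to a single bond. The product is drawn with no formal charges, and C4 is drawn as a stereocentre.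

A reaction energy here is the product side's energy less the reactant side's, taken between the separate, relaxed molecules of the two sides; in this class two molecules become one; the geometries, the harmonic frequencies and the energies all come from one level, B3LYP-D3(BJ)/def2-SVP in the gas phase. The electronic reaction energy of this step, -9.1 kcal/mol, becomes -5.6 kcal/mol with zero-point energy: the correction amounts to +3.5 kcal/mol. Every vibration keeps some energy even at absolute zero, its zero-point energy; two molecules end as one, so free motion has turned into further vibrations, and the product side holds more zero-point energy. Over 22,029 computed steps of every class in which two molecules become one (up to 28 non-hydrogen atoms), the middle one of the corrections is +4.5 kcal/mol; four in five stay between +3.4 kcal/mol and +5.6 kcal/mol; without a class to go by, the estimate is the electronic reaction energy plus 4.5 kcal/mol, give or take 1.1 kcal/mol. That count is mostly of cycloadditions, though, and a whole class of any kind can lie outside its margin. +3.0 kcal/mol is the median correction of 152 counted steps of this one class; four in five of them lie from +2.5 kcal/mol to +3.4 kcal/mol; the step told here stands over that range. Knowing the class sharpens the estimate: add 3.0 kcal/mol to the electronic reaction energy of a further step to reach the one with zero-point energy, margin 0.5 kcal/mol (how far that range reaches from its median); the two margins come from how far the corrections scatter; the error of the level itself is in neither. On this step the coarser rule gives -4.6 kcal/mol against -5.6 kcal/mol computed: 1.0 kcal/mol apart, inside the coarser rule's margin of 1.1 kcal/mol. By the class's median, -9.1 kcal/mol plus 3.0 kcal/mol, the estimate for this step is -6.1 kcal/mol: a gap of 0.5 kcal/mol to the computed -5.6 kcal/mol, inside the class's margin of 0.5 kcal/mol; on this step the class's rule is the closer of the two; a step beyond the end of the class's range that lies nearer the median can still lie inside the class's margin, which is that range's longer side.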